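We begin with the ring of six reacting atoms at the saddle point of this step, `Br[C:8]([CH:9]=[CH2:3])=[CH2:6].FC(F)(F)c1cccc(C[CH:4]=[O:2])c1>>FC(F)(F)c1cccc(C[C@@H:4]2[CH2:6][C:8](Br)=[CH:9][CH2:3][O:2]2)c1`. Going round that ring on the board, we pass C6, C8, C9, C3, O2 and C4, and then we are back at C6. C6, C8, C9 and C3 belong to `[CH2:3]=[CH:9][C:8](=[CH2:6])Br`, while C4 and O2 belong to `[O:2]=[CH:4]Cc1cccc(C(F)(F)F)c1`. As drawn, from left to right, this step is a hetero-Diels-Alder reaction of a diene with a heterodienophile. Two bonds form, C6-C4 and C3-O2. C4-O2 drops to a single bond, as do C6-C8 and C9-C3, and C8-C9 rises to a double bond. The bromine stays on C8 throughout, and the trifluoromethyl group stays on its benzene ring. The saddle point has the exo shape in the calculation.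

The saddle point and the minima on both sides are optimised at B3LYP-D3(BJ)/def2-SVP, and every other level we write up here is a single point on those geometries. How high is the barrier at the geometry's own level? How far from that number does each other level stand, and what does each give for the reaction energy?

Before any number, we fix the convention: unless the sentence names something else, read every energy as electronic energy at B3LYP-D3(BJ)/def2-SVP in the gas phase and every barrier as measured from the separated molecules. The climb comes out as a barrier of 16.8 kcal/mol at B3LYP-D3(BJ)/def2-SVP in the gas phase, in electronic energy, above the separated molecules. For the whole step, the calculation finds a reaction energy of -30.6 kcal/mol at B3LYP-D3(BJ)/def2-SVP in the gas phase, in electronic energy, between the separate, relaxed molecules of the two sides.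

Next we turn to the level that differs from the geometry's own in its basis set. Here we write down a barrier of 16.0 kcal/mol at B3LYP-D3(BJ)/6-31G(d)//B3LYP-D3(BJ)/def2-SVP in the gas phase, in electronic energy, above the separated molecules. Beside it goes a reaction energy of -30.6 kcal/mol at B3LYP-D3(BJ)/6-31G(d)//B3LYP-D3(BJ)/def2-SVP in the gas phase, in electronic energy, between the separate, relaxed molecules of the two sides. With B3LYP-D3(BJ)/def2-SVP as the reference, B3LYP-D3(BJ)/6-31G(d)//B3LYP-D3(BJ)/def2-SVP moves the barrier, counted from the separated molecules, by no more than 0.8 kcal/mol, in electronic energy in the gas phase: the two values count as about the same.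

Now we come to three levels whose functional and basis set both differ from the geometry's own, and we take them one functional after another. The first of them gives a barrier of 23.6 kcal/mol at M06-2X/def2-TZVP//B3LYP-D3(BJ)/def2-SVP in the gas phase, in electronic energy, above the separated molecules. Across the step it has a reaction energy of -30.3 kcal/mol at M06-2X/def2-TZVP//B3LYP-D3(BJ)/def2-SVP in the gas phase, in electronic energy, between the separate, relaxed molecules of the two sides. With B3LYP-D3(BJ)/def2-SVP as the reference, M06-2X/def2-TZVP//B3LYP-D3(BJ)/def2-SVP gives a barrier, counted from the separated molecules, that is 6.8 kcal/mol higher, in electronic energy in the gas phase.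

The second entry in this group is a barrier of 23.2 kcal/mol at ωB97M-V/def2-TZVP//B3LYP-D3(BJ)/def2-SVP in the gas phase, in electronic energy, above the separated molecules. Next to that barrier we put a reaction energy of -30.2 kcal/mol at ωB97M-V/def2-TZVP//B3LYP-D3(BJ)/def2-SVP in the gas phase, in electronic energy, between the separate, relaxed molecules of the two sides. With B3LYP-D3(BJ)/def2-SVP as the reference, ωB97M-V/def2-TZVP//B3LYP-D3(BJ)/def2-SVP gives a barrier, counted from the separated molecules, that is 6.4 kcal/mol higher, in electronic energy in the gas phase.

The last entry on the board is a barrier of 24.0 kcal/mol at ωB97X-D/def2-TZVP//B3LYP-D3(BJ)/def2-SVP in the gas phase, in electronic energy, above the separated molecules. Its counterpart for the whole step is a reaction energy of -29.3 kcal/mol at ωB97X-D/def2-TZVP//B3LYP-D3(BJ)/def2-SVP in the gas phase, in electronic energy, between the separate, relaxed molecules of the two sides. With B3LYP-D3(BJ)/def2-SVP as the reference, ωB97X-D/def2-TZVP//B3LYP-D3(BJ)/def2-SVP gives a barrier, counted from the separated molecules, that is 7.2 kcal/mol higher, in electronic energy in the gas phase.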